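Notes to self on this step: `FC(F)(F)[C:7]#[N+:8][O-:4].CCS(=O)(=O)[C:9]#[N:3]>>CCS(=O)(=O)[c:9]1[o:4][n:8][c:7](C(F)(F)F)[n:3]1`. Start with what is drawn. C7 carries the trifluoromethyl group and is triple-bonded to N8, which has a formal plus charge. N8 also holds O4, which has a formal minus charge. In the other molecule, C9 carries the ethylsulfonyl group and is triple-bonded to N3. Partner A is `[O-:4][N+:8]#[C:7]C(F)(F)F`, which bears O4, C7 and N8, and partner B is `CCS(=O)(=O)[C:9]#[N:3]`, which bears N3 and C9.

As drawn, from left to right, this step is a 1,3-dipolar cycloaddition of a nitrile oxide to a nitrile.

Two bonds form: C7-N3 and O4-C9. The product holds a ring of five atoms, O4, N8, C7, N3 and C9. As drawn, no bond breaks; C7-N8, N3-C9 and N8-O4 all stay in that ring. The trifluoromethyl group stays on C7 and the ethylsulfonyl group on C9. So the open questions are these. Do both new bonds form in a single passage, or does an intermediate appear on the way? How long is each at the saddle point, and how far has each come? Does the saddle point sit near the reactants or near the product? Then the energies: what does it cost to bend each partner, how high is the step, and where does it end?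

Passage first: along the path the bonds change in one stage. At the saddle point the reacting atoms form a ring of five atoms, and the optimised structure has 2.01 Å for C7-N3 and 2.34 Å for O4-C9 at the transition state. It is a true saddle point, with a single imaginary frequency of 395i cm-1.

Now how far the bonds have come. A note on terms: bond orders are Wiberg bond orders in the IAO basis and charges are IAO charges, at B3LYP-D3(BJ)/def2-SVP. The forming bonds stand at a C7-N3 bond order of 0.32 at the transition state and an O4-C9 bond order of 0.19. The three bonds of the ring-to-be that were already there stand at an N8-O4 bond order of 1.40, a C7-N8 bond order of 2.12 and an N3-C9 bond order of 2.63. C7-N3 has made 26% of its change in bond order, and O4-C9 has made 16% of its change in bond order. Along the path O4-C9 lags behind C7-N3. As for the position on the path, the saddle point is early.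

On to energies: barriers are counted from the separated molecules; unless something else is named they are given in free energy (harmonic, 1 atm), in the gas phase, at ωB97M-V/def2-TZVP//B3LYP-D3(BJ)/def2-SVP.

Which pairing of frontier orbitals has the narrower gap? The gap from the HOMO of partner A to the LUMO of partner B at B3LYP-D3(BJ)/def2-SVP, 7.1 eV, is smaller than the gap from the HOMO of partner B to the LUMO of partner A at B3LYP-D3(BJ)/def2-SVP, 8.1 eV.

What does it cost to bend each partner into its saddle-point geometry? The electronic distortion energy of partner A at B3LYP-D3(BJ)/def2-SVP in the gas phase, 19.6 kcal/mol, is larger than that of partner B, 2.6 kcal/mol. Against that cost stands an electronic interaction energy of -15.1 kcal/mol between the two distorted partners at the transition state at B3LYP-D3(BJ)/def2-SVP in the gas phase.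

How high is the step, then? The calculation gives a 25.0 kcal/mol barrier in free energy (harmonic, 1 atm) above the separated molecules at ωB97M-V/def2-TZVP//B3LYP-D3(BJ)/def2-SVP in the gas phase.

And where does it end? The ring product comes out with a reaction energy of -46.4 kcal/mol in free energy (harmonic, 1 atm) between the separate, relaxed molecules of the two sides at ωB97M-V/def2-TZVP//B3LYP-D3(BJ)/def2-SVP in the gas phase.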